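`[NH:7]=[CH2:3].C/C(O)=[N:5]\[CH:8]=O`

C3-N5 and N7-C8 have to be made and C8-N5 has to be broken in `[NH:7]=[CH2:3].C/C(O)=[N:5]\[CH:8]=O>>C/C(O)=[N:5]/[CH2:3][NH:7][CH:8]=O`. By its class are meant the steps of two public data sets, computed anew, that share its pattern of bonds formed, broken and changed in order between the same elements.

Start with the small partner, methanimine. C3 is a methylene end, N7 carries one hydrogen, and a double bond joins the two. The other molecule is an open chain built around N5. On one side, N5 has a double bond to an unlabelled carbon that bears a methyl group and a hydroxyl group. On the other side, it has a single bond to C8. C8 is a formyl carbon, carrying one hydrogen and a double bond to oxygen. As drawn, C8 stands on the same side of the double bond at N5 as the methyl group. Neither molecule has a ring, and every atom in both is formally neutral.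

Now the changes, all in the same step. C8-N5 breaks, and the formyl carbon gets N7 as its nitrogen partner when N7-C8 forms. C3-N5 forms, and C3-N7 drops to a single bond. Each hydrogen stays on the atom that carries it as drawn, and the hydroxyl group and the formyl oxygen are untouched. At the saddle point, the reacting atoms C3, N5, C8 and N7 form a ring of four atoms.

The product is an open chain. New in it is a methylene carbon, C3, linking N5 and N7. N7 now bears C3, the formyl carbon and its hydrogen. N5 bears C3, drawn on the side of the hydroxyl group.

Both barriers are electronic energies in the gas phase, counted from the separated molecules, on geometries from B3LYP-D3(BJ)/def2-SVP. +0.8 kcal/mol: by so much this step's barrier moves from M06-2X/def2-TZVP, 41.5 kcal/mol, to ωB97M-V/def2-TZVP, 42.3 kcal/mol. That move has a median of -0.8 kcal/mol in its class (106 steps computed alike) and runs from -1.7 kcal/mol to 0.0 kcal/mol in eight of ten: this step lies over the upper end of that span. What to allow for on a next step of this class computed alike: 0.9 kcal/mol around the barrier at M06-2X/def2-TZVP with the class's median added, as in eight of ten or more of these steps. For this step the sum is 40.7 kcal/mol and the barrier at ωB97M-V/def2-TZVP 42.3 kcal/mol: 1.6 kcal/mol apart, outside the allowance; without the median added the miss is 0.8 kcal/mol; this step is one of the 106 steps counted.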